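`CC(C)/[CH:5]=[N+:6](/C)[CH2-:4].N#CC[N:7]=[CH2:1]`

Notes to self. Bonds to make: C5-C1 and C4-N7, in the step `CC(C)/[CH:5]=[N+:6](/C)[CH2-:4].N#CC[N:7]=[CH2:1]>>CC(C)[C@@H:5]1[N:6](C)[CH2:4][N:7](CC#N)[CH2:1]1`. Nothing is drawn as breaking outright. C5-N6 drops to a single bond and C1-N7 drops to a single bond.

As drawn, from left to right, this step is a 1,3-dipolar cycloaddition of an azomethine ylide to an imine. Partner A is `[CH2-:4]/[N+:6](C)=[CH:5]\C(C)C`, which bears C4, C5 and N6, and partner B is `[CH2:1]=[N:7]CC#N`, which bears C1 and N7.

What sits on the reacting atoms? C5 carries an isopropyl group and one hydrogen, and N6 carries a methyl group and the formal positive charge. C4 is a methylene end with the formal negative charge. In partner B, C1 is a methylene end and N7 carries the cyanomethyl group. The product is a ring of five atoms, running C5, N6, C4, N7, C1 and back to C5, and the isopropyl group stays on C5 and the cyanomethyl group on N7.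

Still open from the drawing: what does the transition state look like, which partner gives electrons, what does it cost to bend each partner into shape, how high is the climb, and where does the step end?

Geometry comes next. The reacting atoms form a ring of five atoms at the transition state, which is the exo one, and the optimised structure has C5-C1 at 2.28 Å and C4-N7 at 2.51 Å at the transition state. The finished ring has C5-C1 at 1.55 Å at the product end of the path and C4-N7 at 1.47 Å.

For the electronic picture, charges are IAO charges and bond orders are Wiberg bond orders in the IAO basis, at B3LYP-D3(BJ)/def2-SVP. How far has each new bond come? C5-C1 has covered 30% of the way to its product bond order at the transition state, and C4-N7 has covered 19% of the way to its product bond order. What about the bonds already present in the two partners? The saddle point has C5-N6 with a bond order of 1.25, C1-N7 with a bond order of 1.62 and C4-N6 with a bond order of 1.41.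

Where between the two ends does this lie? In the calculation, the two forming bonds have made 25% of their change in bond order on average, and the saddle point is early. Is there an intermediate on the way? The path runs in one stage.

Which way do the electrons go? Partner A has given up 0.27 e of charge at the transition state, and partner B has taken up 0.27 e of charge at the transition state.

Now the energies. What follows is free energy (harmonic, 1 atm) at ωB97M-V/def2-TZVP on geometries from B3LYP-D3(BJ)/def2-SVP in the gas phase, with each barrier counted from the separated molecules, wherever nothing else is named. Which orbital pairing is the closer one? Here, the gap from the HOMO of partner B to the LUMO of partner A at B3LYP-D3(BJ)/def2-SVP, 7.7 eV, is larger than the gap from the HOMO of partner A to the LUMO of partner B at B3LYP-D3(BJ)/def2-SVP, 3.2 eV.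

What does the bending cost? Partner A needs 8.5 kcal/mol of electronic energy to distort partner A into its transition-state shape at B3LYP-D3(BJ)/def2-SVP in the gas phase. Partner B needs 7.5 kcal/mol of electronic energy to distort partner B into its transition-state shape at B3LYP-D3(BJ)/def2-SVP in the gas phase. Set against this bending cost is an electronic interaction energy of -23.5 kcal/mol between the two distorted partners at the transition state at B3LYP-D3(BJ)/def2-SVP in the gas phase.

How high is the climb? The computed answer is a 12.5 kcal/mol barrier at ωB97M-V/def2-TZVP//B3LYP-D3(BJ)/def2-SVP in the gas phase, in free energy (harmonic, 1 atm), above the separated molecules. And where does the step end? It ends at the ring, with a reaction energy of -46.2 kcal/mol at ωB97M-V/def2-TZVP//B3LYP-D3(BJ)/def2-SVP in the gas phase, in free energy (harmonic, 1 atm), between the separate, relaxed molecules of the two sides.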